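`FC(F)(F)[N:2]=[C:9]=[N:8]C(F)(F)F.[O:1]=[CH:6][OH:5]`

Three bonds to settle. N2-H5 has to form, C9-O1 has to form, and O5-H5 has to break, all in `FC(F)(F)[N:2]=[C:9]=[N:8]C(F)(F)F.[O:1]=[CH:6][OH:5]>>FC(F)(F)[NH:2]/[C:9](=[N:8]/C(F)(F)F)[O:1][CH:6]=[O:5]`. The step drawn here, read from left to right, is an addition of a carboxylic acid to a carbodiimide over a ring of six, giving the O-acylisourea.

Now I read the structures one by one. In the carbodiimide `FC(F)(F)[N:2]=[C:9]=[N:8]C(F)(F)F` the central carbon C9 carries two double bonds, one to N2 and one to N8. Each of these nitrogens carries a trifluoromethyl group. In the acid `[O:1]=[CH:6][OH:5]` the carbon C6 is double-bonded to O1 and single-bonded to O5, and O5 carries H5. In the drawn product O1 stands on C9 and the former H5 stands on N2. Both new bonds join the two molecules. The carbon C6 stays bonded to both oxygens. N2-C9 drops to a single bond. O1-C6 drops to a single bond. C6-O5 rises to a double bond. The atoms taking part run H5, N2, C9, O1, C6, O5, and back to H5. H5 stands in two of the three bonds, N2-H5 and O5-H5, so these two make a pair to compare. I commit to that list and move on.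

I fix my terms next. Unless something else is named, an energy here is an electronic energy at B3LYP-D3(BJ)/def2-SVP in the gas phase and a barrier is counted from the complex of the two partners. By bond order is meant the Wiberg bond order in the IAO basis, by charge the IAO charge.

Now I walk the path from the reactant end. I look at H5 between N2 and O5, and at the gap between C9 and O1. The point at 3% of the stretch of the path in which the bonds change has an electronic energy at B3LYP-D3(BJ)/def2-SVP in the gas phase of 5.9 kcal/mol above the complex of the two partners, with 1.80 Å for N2-H5 (bond order 0.10), 2.38 Å for C9-O1 (0.07), 0.99 Å for O5-H5 (0.74).

Where does the transition state lie? The transition state lies at 61% of the stretch of the path in which the bonds change. How high is it? The climb comes out as a 12.1 kcal/mol barrier at B3LYP-D3(BJ)/def2-SVP in the gas phase, in electronic energy, above the complex of the two partners. Beside it stands a 14.3 kcal/mol barrier at ωB97M-V/def2-TZVP//B3LYP-D3(BJ)/def2-SVP in the gas phase, in electronic energy, above the complex of the two partners.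

How far have the three bonds changed at that saddle point? At the transition state the three forming and breaking bonds stand, on average, at 32% of their change in bond order; under 40% counts as early and over 60% as late, so it is early; the per cent of the stretch measures something else, the place on the way. Which bond has come further at the transition state, C9-O1 or N2-H5? At the transition state, N2-H5 is less advanced than C9-O1. And C9-O1 against O5-H5? C9-O1 is further along than O5-H5 at the transition state. Do N2-H5 and O5-H5 change together or one after the other? Along the path N2-H5 and O5-H5 change together. The path has a single stage.

I look once more at N2-H5, C9-O1 and O5-H5, this time at the top of the climb. The point at 61% of the stretch of the path in which the bonds change has an electronic energy at B3LYP-D3(BJ)/def2-SVP in the gas phase of 12.1 kcal/mol above the complex of the two partners, with 1.50 Å for N2-H5 (bond order 0.26), 1.81 Å for C9-O1 (0.43), 1.06 Å for O5-H5 (0.59). The path goes on beyond the point at 61% of that stretch: the energy there is still 24.6 kcal/mol above the minimum at the product end of the path. The calculation gives a reaction energy of -12.5 kcal/mol at B3LYP-D3(BJ)/def2-SVP in the gas phase, in electronic energy, between the minima at the two ends of the path.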